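At the reactant end of the path stand two molecules, the nitrile oxide `C=CC#[N+][O-]` and the imine `C/C=N/C`, and between them there is no bond yet. The step as a whole is drawn as `C=C[C:9]#[N+:3][O-:2].C/[CH:1]=[N:6]/C>>C=C[C:9]1=[N:3][O:2][C@H:1](C)[N:6]1C`. As drawn, from left to right, this step is a 1,3-dipolar cycloaddition of a nitrile oxide to an imine.

In the nitrile oxide, C9 carries a vinyl group and is joined by a triple bond to N3. N3 bears a formal positive charge and is joined by a single bond to O2, which bears a formal negative charge. In the imine, C1 carries one hydrogen and a methyl group and is joined by a double bond to N6, which carries a methyl group of its own.

Two bonds form in this step: C9-N6 and O2-C1. N6-C1 drops to a single bond, and C9-N3 is drawn as a double bond on the product side. The drawn product holds a ring of five atoms, C9, N3, O2, C1 and N6, with the vinyl group still on C9 and the methyl groups still on C1 and N6. To follow the changing bonds, by bond order is meant the Wiberg bond order in the IAO basis.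

Where on the path does the transition state lie? The transition state comes at 20% of the stretch of the path in which the bonds change. In the calculation, judged by how far the bond changes have come at the transition state, 22% on average (under 40% early, over 60% late), the transition state is early; the per cent of the stretch says where it lies on the way, which is another measure.

Heights come next, and here unless something else is named, an energy here is an electronic energy at B3LYP-D3(BJ)/def2-SVP in the gas phase, and a barrier is counted from the complex of the two partners. How high does the transition state stand? The calculation finds a 13.7 kcal/mol barrier in electronic energy above the complex of the two partners at B3LYP-D3(BJ)/def2-SVP in the gas phase. Beside it stands a 15.7 kcal/mol barrier in electronic energy above the complex of the two partners at ωB97M-V/def2-TZVP//B3LYP-D3(BJ)/def2-SVP in the gas phase.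

C9-N6 and O2-C1 both form in this step. Do they change together or one after the other? Along the path C9-N6 changes before O2-C1. C9-N6 reaches half of its change at 30% of the stretch of the path in which the bonds change, and O2-C1 reaches half of its change at 62% of that stretch. For this step, the path runs in two stages through a single transition state, with no minimum between them.

The atoms to look at now are N6, bound for C9, and O2, bound for C1. At 25% of the stretch of the path in which the bonds change the electronic energy at B3LYP-D3(BJ)/def2-SVP in the gas phase is 13.2 kcal/mol above the complex of the two partners, with C9-N6 at 1.94 Å (bond order 0.43), O2-C1 at 2.48 Å (0.18).

Now to O2 and C1, the atoms that close the ring. On the computed path, at 100% of that stretch the energy is -28.7 kcal/mol, with C9-N6 at 1.42 Å (bond order 1.03), O2-C1 at 1.45 Å (0.90). The step as a whole carries a -29.8 kcal/mol reaction energy in electronic energy between the minima at the two ends of the path at B3LYP-D3(BJ)/def2-SVP in the gas phase.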